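As drawn, each of the three nitrogens of the chain in `C/[N:1]=[N+:8](\C)[N-:6]C(=O)CC#N` carries one substituent, and these are the groups on the reacting atoms. N1 bears a methyl group and is doubly bonded to N8. N8, the central nitrogen, bears another methyl group and the formal positive charge. N6, the opposite end of the chain, bears the formal negative charge and an acyl group: a carbonyl carbon is joined to N6, and a methylene unit links that carbon to a cyano group. The carbonyl, the methylene unit and the cyano group lie outside the chain of three nitrogens, and their atoms carry no labels in the reaction. The partner, `[CH:5]#[CH:7]`, is ethyne: C5 and C7 are joined by a triple bond, and each carries one hydrogen and nothing else.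

The whole change is written as `C/[N:1]=[N+:8](\C)[N-:6]C(=O)CC#N.[CH:5]#[CH:7]>>C[N:1]1[N:8](C)[N:6](C(=O)CC#N)[CH:7]=[CH:5]1`. The two ends of the nitrogen chain add across the two carbons of ethyne: N1-C5 forms and N6-C7 forms in the same step, N1-N8 drops to a single bond, and C5-C7 drops to a double bond. At the transition state the reacting atoms form a ring of five atoms.

The product, `C[N:1]1[CH:5]=[CH:7][N:6](C(=O)CC#N)[N:8]1C`, holds a ring of five atoms, running N1, N8, N6, C7, C5 and back to N1: three adjacent nitrogens and two carbons. The drawing of this product carries no formal charges. The methyl group on N1 stays there, beside the ring carbon C5. The methyl group on N8 stays on the middle nitrogen of the ring, between N1 and N6. The acyl group, with its carbonyl, methylene unit and cyano group, stays on N6, beside the ring carbon C7. C5 and C7 each keep their hydrogen and are joined by the double bond of the ring.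

For this reaction's class there is a card, counted over 36 reactions that we computed ourselves; as drawn, each is a 1,3-dipolar cycloaddition of an azimine to an alkyne, and each has a path that joins its two ends; all of them pair an azimine with an internal alkyne or ethyne. The level is ωB97M-V/def2-TZVP//B3LYP-D3(BJ)/def2-SVP in the gas phase, the energies are electronic, and a barrier counts from the separated molecules. Eight of ten barriers of the card lie between 8.0 kcal/mol and 21.5 kcal/mol; the median is 13.7 kcal/mol. With each member left out in turn, the median of the others misses its barrier by 3.5 kcal/mol on the mean and comes within two kcal/mol for 53% of them. Made without this reaction, the estimate is 13.8 kcal/mol. Its calculated barrier is 11.6 kcal/mol. This barrier lies inside the span in which eight of ten of the card's barriers lie. The estimate is 2.2 kcal/mol too high; this miss is smaller than the card's mean error, 3.5 kcal/mol. At the saddle point, N1-C5 measures 2.08 Å to 2.20 Å in eight of ten of the card's reactions, 2.16 Å by the card's estimate and 2.09 Å in the calculation; N6-C7 measures 2.12 Å to 2.22 Å in eight of ten of the card's reactions, 2.19 Å by the card's estimate and 2.18 Å in the calculation. By how far its bonds have changed, this is an early transition state.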